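The question: for the step `C[Si](C)(C)c1ccc(-[c:6]2[n:5][n:1][n:7](C)[n:3]2)o1>>C[Si](C)(C)c1ccc([C:6]#[N+:3][N-:7]C)o1.[N:1]#[N:5]`, which bonds change, where does the transition state lie, and how high is the barrier?

The reactant `C[n:7]1[n:1][n:5][c:6](-c2ccc([Si](C)(C)C)o2)[n:3]1` holds a five-membered ring of one carbon and four nitrogens. C6 carries a furan ring, and the other carbon next to the furan oxygen bears a trimethylsilyl group. N7 carries a methyl group, while N5, N1 and N3 carry no substituent. Around the ring the atoms run C6, N5, N1, N7, N3 and back to C6, so N5 and N1 are neighbours. On the product side, C6-N5 and N7-N1 break, N5 and N1 leave as `N#N`, and C6, N3 and N7 remain a chain in `C[N-:7][N+:3]#[C:6]c1ccc([Si](C)(C)C)o1`. There C6 is drawn with a triple bond to N3, with a formal positive charge on N3 and a formal negative charge on N7. As drawn, from left to right, this step is a loss of dinitrogen from a 2,5-disubstituted tetrazole to a nitrile imine.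

The forecaster reasoned that the ring would have to be disrupted and that the triple bond of dinitrogen would form only at the end. It reasoned that the furan ring on C6 and the methyl group on N7 would lower the barrier somewhat. The forecaster judged N7-N1 to be intrinsically weaker than C6-N5, so it expected N7-N1 to break earlier along the path. The forecaster expected a late transition state because the overall energy change would be uphill. It expected one stage through a single transition state with no intermediate.

Barriers are counted from the minimum at the reactant end of the path; unless something else is named they are given in electronic energy, in the gas phase, at B3LYP-D3(BJ)/def2-SVP. By bond order is meant the Wiberg bond order in the IAO basis, by charge the IAO charge. The two bonds to watch on the path are C6-N5 and N7-N1. 2% into the stretch of the path in which the bonds change, the electronic energy at B3LYP-D3(BJ)/def2-SVP in the gas phase stands at 9.3 kcal/mol above the minimum at the reactant end of the path; C6-N5 is 1.38 Å long (bond order 1.26), N7-N1 is 1.43 Å long (1.18).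

Where does the transition state lie? The transition state comes at 54% of the stretch of the path in which the bonds change. Back to C6-N5 and N7-N1: 54% into the stretch of the path in which the bonds change, the electronic energy at B3LYP-D3(BJ)/def2-SVP in the gas phase stands at 43.5 kcal/mol above the minimum at the reactant end of the path; C6-N5 is 1.81 Å long (bond order 0.53), N7-N1 is 2.10 Å long (0.36). The blind forecast that the transition state would be late holds: judged by how far the bond changes have come at the transition state, 66% on average (under 40% early, over 60% late), the transition state is late; the per cent of the stretch says where it lies on the way, which is another measure.

How high is the barrier? The calculation arrives at a barrier in electronic energy above the minimum at the reactant end of the path at ωB97M-V/def2-TZVP//B3LYP-D3(BJ)/def2-SVP in the gas phase that comes to 51.3 kcal/mol. Beside it stands a barrier in electronic energy above the minimum at the reactant end of the path at B3LYP-D3(BJ)/def2-SVP in the gas phase that comes to 43.5 kcal/mol. The blind forecast of 40.0 kcal/mol for the barrier in electronic energy above the minimum at the reactant end of the path at B3LYP-D3(BJ)/def2-SVP in the gas phase lies 3.5 kcal/mol under the calculated value.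

Concerning the sequence, the blind forecast that N7-N1 would change before C6-N5 along the path has the numbers leaning in its favour: they put N7-N1 ahead at the transition state, though not by enough on every measure for a firm call. For the form of the path as a whole, the forecast that the path would run in one stage holds: along the path the bonds change in one stage.

At 54% of the stretch of the path in which the bonds change the path is not yet at its end: the energy there lies 21.9 kcal/mol above the minimum at the product end of the path. The step carries a reaction energy of 21.6 kcal/mol in electronic energy between the minima at the two ends of the path at B3LYP-D3(BJ)/def2-SVP in the gas phase.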